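`C/[N+:8]([CH2-:9])=[CH:5]\C.C[C:7]#[C:2]CO>>C[N:8]1[CH2:9][C:7](C)=[C:2](CO)[C@H:5]1C`

`C=C/[CH:5]=[N+:8](\C)[CH2-:9].C[C:7]#[C:2]CO>>C=C[C@@H:5]1[N:8](C)[CH2:9][C:7](C)=[C:2]1CO`

The two reactions shown share their class: either one, taken from left to right as drawn, is a 1,3-dipolar cycloaddition of an azomethine ylide to an alkyne.

The methyl member and the vinyl member share one left-hand partner, an alkyne whose triple bond C2-C7 carries a methyl group on C7 and a hydroxymethyl group on C2. The other left-hand molecule in each is an azomethine ylide: N8 bears a methyl group and the positive formal charge, has a double bond to C5, and has a single bond to C9, a methylene end with the negative formal charge. On the right-hand side of each reaction stands one neutral molecule, built on a five-membered ring of N8, C9, C7, C2 and C5. This molecule has two bonds that the left-hand side lacks: C5-C2 and C9-C7. C5-N8 drops to a single bond, and C2-C7 drops to a double bond, now inside the ring. No link between two atoms is gone. The one changed group sits on C5: a methyl group in the methyl member, a vinyl group in the vinyl member. On the left-hand side it stands on the double-bonded carbon of the ylide, on the right-hand side on the ring carbon between N8 and C2, a stereocentre. In both places it sits directly on an atom whose bonds change.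

Two reaction energies within 1.0 kcal/mol of each other are too close to call; otherwise the more negative one is named as the lower; the structures of reactants and products were optimised once, in the gas phase, and both media use them; only the medium changes; the reaction energies stay electronic and at B3LYP-D3(BJ)/def2-SVP; both reaction energies are defined alike: the difference between the separate, relaxed molecules of the two sides, with the left-hand side subtracted.

In the gas phase the reaction energy of the methyl member is -89.0 kcal/mol and that of the vinyl member -78.1 kcal/mol; the methyl member's reaction energy is the lower of the two, by 10.9 kcal/mol.

In a conductor-like polarizable continuum model of acetonitrile the methyl member shows a reaction energy of -85.7 kcal/mol, the vinyl member one of -73.2 kcal/mol; the two differ by 12.5 kcal/mol, with the methyl member the lower.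

The difference, the vinyl member's reaction energy less the methyl member's, is what a formal exchange would cost or give: the vinyl member's reaction forwards together with the methyl member's backwards.

The methyl member's reaction energy shifts by +3.3 kcal/mol between the gas phase and the conductor-like model of acetonitrile; the vinyl member's shifts by +4.9 kcal/mol; the difference between the two changes by 1.6 kcal/mol, from +10.9 kcal/mol to +12.5 kcal/mol.

From 374 reactions of this class 545 pairs were formed and counted: a pair's difference changes by a median of 0.8 kcal/mol, against 4.2 kcal/mol for a reaction energy alone, both as sizes; in eight pairs out of ten the change is 1.5 kcal/mol or less; a lower member is named in the gas phase in 468 pairs; in the conductor-like model of acetonitrile that member stays lower in 444, gives way in none, and the call is too close in 24; this pair is part of that count.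

Looking ahead to the next pair of this class, estimate the difference in the conductor-like model of acetonitrile by the one in the gas phase; eight times out of ten the two lie within 1.5 kcal/mol; the ranking is kept in 444 of 468 ranked pairs; single reaction energies are shifted at least twice as much, 4.2 kcal/mol against 0.8 kcal/mol in the median; what is measured is the change of medium, not the error of the continuum model.

This pair: a change of 1.6 kcal/mol in the difference, outside the 1.5 kcal/mol that covers eight pairs in ten; the ranking is the same both times: the methyl member lies lower in the gas phase and in the conductor-like model of acetonitrile.

How often such an estimate holds was counted on some computed cases of the class; for further cases it may hold less often.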